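Trust nothing yet and begin at the reactant end of the path, with the structures as drawn: `Clc1ccc([CH:1]=[N+:6]=[N-:9])cc1.FC(F)C[C:7]#[CH:4]>>FC(F)C[C:7]1=[CH:4][C@H:1](c2ccc(Cl)cc2)[N:6]=[N:9]1`.

As drawn, from left to right, this step is a 1,3-dipolar cycloaddition of a diazo compound to an alkyne.

The path runs in one stage.

Read the left side atom by atom. C1 is the carbon of the diazo group. It carries one hydrogen and a benzene ring with chlorine in the para position, and it is doubly bonded to N6. N6 bears the formal positive charge, and the terminal nitrogen N9 bears the formal negative charge. In the second molecule, C4 is the terminal alkyne carbon and keeps its one hydrogen. C7 is the inner alkyne carbon, and it carries a methylene group linked to a carbon with two fluorines. C4 and C7 share a triple bond.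

Now check the right side against the left. Two bonds form: C1-C4 and N9-C7. The drawn product therefore holds a ring of five atoms, running C1, N6, N9, C7, C4 and back to C1. The connection deserves a second look: the carbon with the chlorinated benzene ring ends up joined to the carbon with the hydrogen, and the carbon with the fluorinated chain ends up joined to the terminal nitrogen. C1-N6 drops to a single bond. C4-C7 is drawn as a double bond in the ring. C1 now has four single bonds, to hydrogen, to the benzene ring, to N6 and to C4.

A drawing carries no distances and no energies, so the calculation has to supply them. Bond orders are Wiberg bond orders in the IAO basis. Unless something else is named, an energy here is an electronic energy at B3LYP-D3(BJ)/def2-SVP in the gas phase and a barrier is counted from the complex of the two partners.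

Take C1-C4 and N9-C7 near the start of the stretch in which the bonds change: what do they measure?

Once 1% of the stretch of the path in which the bonds change lies behind, the electronic energy at B3LYP-D3(BJ)/def2-SVP in the gas phase has come to 11.1 kcal/mol above the complex of the two partners; C1-C4 measures 2.57 Å (bond order 0.06), N9-C7 measures 2.64 Å (0.05).

Where does the transition state lie?

The transition state comes at 31% of the stretch of the path in which the bonds change.

How high does it stand?

The calculation finds a barrier that comes to 19.1 kcal/mol above the complex of the two partners, in electronic energy at B3LYP-D3(BJ)/def2-SVP in the gas phase. Beside it stands a barrier that comes to 20.6 kcal/mol above the complex of the two partners, in electronic energy at ωB97M-V/def2-TZVP//B3LYP-D3(BJ)/def2-SVP in the gas phase.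

How far through their change are the two forming bonds at that saddle point?

At the transition state the two forming bonds stand, on average, at 27% of their change in bond order; under 40% counts as early and over 60% as late, so it is early; the per cent of the stretch measures something else, the place on the way.

And what do C1-C4 and N9-C7 measure at the transition state itself?

Once 31% of the stretch of the path in which the bonds change lies behind, the electronic energy at B3LYP-D3(BJ)/def2-SVP in the gas phase has come to 19.1 kcal/mol above the complex of the two partners; C1-C4 measures 2.21 Å (bond order 0.31), N9-C7 measures 2.35 Å (0.25).

How much remains?

The point at 31% of that stretch is not the path's end: its energy stands 62.9 kcal/mol above the minimum at the product end of the path. The calculation puts the whole step at a reaction energy that comes to -43.8 kcal/mol between the minima at the two ends of the path, in electronic energy at B3LYP-D3(BJ)/def2-SVP in the gas phase.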